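Two bonds have to change in `CO[C:3]([O:2][C@H:6](c1ccccn1)[CH:8]=[CH2:5])=[CH2:4]>>CO[C:3](=[O:2])[CH2:4][CH2:5]/[CH:8]=[CH:6]\c1ccccn1`: C4-C5 forms and O2-C6 breaks. I start with the left side, as I would with any substrate. O2 bridges C3 and C6. C3 also carries the methoxy group and, through its double bond, the methylene end C4. C6 carries the pyridine ring and C8, and C8 is double-bonded to the methylene end C5. On the right side, C3 has become the carbon of an ester group with O2 as its carbonyl oxygen, and C4 and C5 sit in a saturated chain. The alkene now lies between C8 and C6, next to the pyridine ring. Going by the drawing, C3-O2 rises to a double bond and C6-C8 rises to a double bond, while C4-C3 drops to a single bond and C8-C5 drops to a single bond. The step drawn here, read from left to right, is a Claisen-type [3,3]-sigmatropic rearrangement of an allyl vinyl or allyl aryl ether, sulfide or amine.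

The saddle point and the minima on both sides were optimised at B3LYP-D3(BJ)/def2-SVP in the gas phase. At that saddle point, the reacting atoms form a ring of six atoms in a boat shape. Every other level here is a single point on those structures. How high is the barrier, what is the reaction energy, and how far do those numbers differ from level to level?

Energies are given in electronic energy at B3LYP-D3(BJ)/def2-SVP in the gas phase and a barrier is counted from the reactant at its lowest located minimum, unless something else is named. On the geometry's own level, the calculation gives a barrier of 20.8 kcal/mol above the reactant at its lowest located minimum, in electronic energy at B3LYP-D3(BJ)/def2-SVP in the gas phase. For the whole step, this level has a -39.3 kcal/mol reaction energy between the reactant and the product, each at its lowest located minimum, in electronic energy at B3LYP-D3(BJ)/def2-SVP in the gas phase.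

I begin by changing the basis set alone. That single point gives a barrier of 19.2 kcal/mol above the reactant at its lowest located minimum, in electronic energy at B3LYP-D3(BJ)/6-31G(d)//B3LYP-D3(BJ)/def2-SVP in the gas phase. The step itself comes out with a -40.7 kcal/mol reaction energy between the reactant and the product, each at its lowest located minimum, in electronic energy at B3LYP-D3(BJ)/6-31G(d)//B3LYP-D3(BJ)/def2-SVP in the gas phase. Set against B3LYP-D3(BJ)/def2-SVP, B3LYP-D3(BJ)/6-31G(d)//B3LYP-D3(BJ)/def2-SVP lowers the barrier, counted from the reactant at its lowest located minimum, by 1.6 kcal/mol; both barriers are in electronic energy in the gas phase.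

Now the functional changes and the basis set stays. This single point has a barrier of 28.6 kcal/mol above the reactant at its lowest located minimum, in electronic energy at M06-2X/6-31G(d)//B3LYP-D3(BJ)/def2-SVP in the gas phase. Its figure for the step is a -37.8 kcal/mol reaction energy between the reactant and the product, each at its lowest located minimum, in electronic energy at M06-2X/6-31G(d)//B3LYP-D3(BJ)/def2-SVP in the gas phase. Set against B3LYP-D3(BJ)/def2-SVP, M06-2X/6-31G(d)//B3LYP-D3(BJ)/def2-SVP raises the barrier, counted from the reactant at its lowest located minimum, by 7.8 kcal/mol; both barriers are in electronic energy in the gas phase.

Next the functional stays and the basis set changes. Here the calculation returns a barrier of 29.4 kcal/mol above the reactant at its lowest located minimum, in electronic energy at M06-2X/def2-TZVP//B3LYP-D3(BJ)/def2-SVP in the gas phase. For the step there is a -34.9 kcal/mol reaction energy between the reactant and the product, each at its lowest located minimum, in electronic energy at M06-2X/def2-TZVP//B3LYP-D3(BJ)/def2-SVP in the gas phase. Set against B3LYP-D3(BJ)/def2-SVP, M06-2X/def2-TZVP//B3LYP-D3(BJ)/def2-SVP raises the barrier, counted from the reactant at its lowest located minimum, by 8.6 kcal/mol; both barriers are in electronic energy in the gas phase.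

One more functional remains, on that same basis set. It gives a barrier of 28.1 kcal/mol above the reactant at its lowest located minimum, in electronic energy at ωB97M-V/def2-TZVP//B3LYP-D3(BJ)/def2-SVP in the gas phase. The step carries a -36.5 kcal/mol reaction energy between the reactant and the product, each at its lowest located minimum, in electronic energy at ωB97M-V/def2-TZVP//B3LYP-D3(BJ)/def2-SVP in the gas phase. Set against B3LYP-D3(BJ)/def2-SVP, ωB97M-V/def2-TZVP//B3LYP-D3(BJ)/def2-SVP raises the barrier, counted from the reactant at its lowest located minimum, by 7.3 kcal/mol; both barriers are in electronic energy in the gas phase.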